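Which bonds have to be made and broken, and between which labelled atoms, in `C/[N:5]=[C:7](\c1ccc(Br)cc1)[O:9][c:8]1ccccc1>>C[N:5]([C:7](c1ccc(Br)cc1)=[O:9])[c:8]1ccccc1`? As drawn, from left to right, this step is a Chapman rearrangement. C8-N5 forms and C8-O9 breaks.

What is the molecule on the left? It is a neutral imidate, with no formal charge on any atom. N5 carries a methyl group and is joined by a double bond to C7. C7 carries a para-bromophenyl ring and a single bond to O9. O9 is bonded in turn to C8, a carbon of an unsubstituted phenyl ring.

What sits at C8? This carbon is the one atom of the phenyl ring joined to a heteroatom, and it bears O9 in the reactant. Its two ring neighbours each bear a hydrogen. The ring stays a six-membered ring on both sides of the arrow, and it passes as a whole from O9 to N5.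

What becomes of the two bonds between these heteroatoms and C7? C7-N5 drops to a single bond. O9-C7 rises to a double bond. Both changes take place at C7, which holds on to its para-bromophenyl ring, and the bromine stays on the ring carbon opposite the point of attachment.

What is new in the molecule on the right? It is a tertiary amide, an isomer of the reactant. C7 and O9 now form a carbonyl group, and N5 bears three carbon groups: the methyl group, the phenyl ring through C8, and the acyl carbon C7.

Electronic energies in the gas phase, barriers from the reactant at its lowest located minimum; both levels on geometries from B3LYP-D3(BJ)/def2-SVP. 39.7 kcal/mol at B3LYP-D3(BJ)/def2-SVP, 40.7 kcal/mol at ωB97M-V/def2-TZVP: this step's barrier moves by +1.0 kcal/mol between the two. The class's own record, 102 steps computed alike: a median move of +0.3 kcal/mol, eight of ten from -0.8 kcal/mol to +1.2 kcal/mol: this step lies inside that span. Between B3LYP-D3(BJ)/def2-SVP and ωB97M-V/def2-TZVP the class's median move is small, +0.3 kcal/mol: on a next step of this class computed alike it is the allowance that counts: 1.1 kcal/mol around the barrier at B3LYP-D3(BJ)/def2-SVP with the median added, as in eight of ten or more of these steps. Held against this step: the sum, 40.0 kcal/mol, lies 0.7 kcal/mol from the barrier at ωB97M-V/def2-TZVP, 40.7 kcal/mol: inside the allowance.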